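`c1c(C)c2ccc(n[c:3]2[c:6](-[n:1]2[c:5](nn[c:7]2[CH3:4])SCC(Nc2c(Cl)cc(cc2)S(=O)(N)=O)=O)[cH:2]1)C`
`[cH:15]1[c:16](-[n:13]2[c:9](nn[c:14]2C)[S:11]CC(Nc2c(Cl)cc(cc2)C)=O)[c:12]2c(cccc2)c(C)c1C`

The bond that moves, in answer to your question about how these rings swing past each other, is N1-C6 in `c1c(C)c2ccc(n[c:3]2[c:6](-[n:1]2[c:5](nn[c:7]2[CH3:4])SCC(Nc2c(Cl)cc(cc2)S(=O)(N)=O)=O)[cH:2]1)C`, compound P, and N13-C16 in `[cH:15]1[c:16](-[n:13]2[c:9](nn[c:14]2C)[S:11]CC(Nc2c(Cl)cc(cc2)C)=O)[c:12]2c(cccc2)c(C)c1C`, compound Q. In each the step is a rotation about the bond between two aromatic rings, through the flat form. Start with what the drawings share: each axis joins a triazole nitrogen to a carbon of a fused pair of six-membered rings, and each triazole carries a methyl group on one flanking carbon and a sulfur chain ending in an amide on the other. Energies and geometries come from a neural network potential, OrbMol v2. Now look for what differs: compound P has a quinoline, with a ring nitrogen bonded to C3, while compound Q has a naphthalene, with C12 bonded to a ring carbon carrying hydrogen.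

Take compound P first. Next to the axis of compound P, C7 bears a methyl group, C5 bears a sulfur substituent, C3 belongs to a fused ring and C2 bears a hydrogen. Going through the plane brings C7 of compound P past C2 and C5 past C3. Follow the turn by its angle. The twist of one ring against the other of compound P moves from about 80° through 6° at the top of the barrier to about 70°. Where C7 of compound P passes C2, H4···H2 closes to 1.89 Å at the top of the barrier.

Now read compound Q the same way. Next to the axis of compound Q, C14 bears a methyl group, C9 bears a sulfur substituent, C15 bears a hydrogen and C12 belongs to a fused ring. In the flat form of compound Q C9 lines up with C15, and C14 with C12. The twist of one ring against the other of compound Q is about 85° in the starting form, 9° at the top of the barrier and about 80° in the final form. Where C9 of compound Q passes C15, the nearest approach is S11···H15 at 2.19 Å. Compare the partners: the fused side meets the sulfur-bearing carbon in compound P and the methyl-bearing carbon in compound Q.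

The potential aims to copy ωB97M-V in def2-TZVPD. With the geometry in hand, turn to the energies. Values are gas-phase electronic energy, counted from the starting form. The calculation finds a climb of 23.7 kcal/mol to the saddle point for compound P and a 32.9 kcal/mol barrier for compound Q. Each barrier comes from one starting conformer only. The end points have their own values. Counted from the start, the final form of compound P is 2.6 kcal/mol higher. The end of compound Q lies 2.5 kcal/mol above the start. Each molecule has a single computed transition state here, and others may exist. Set the barriers side by side. The barrier of compound Q is 9.2 kcal/mol higher than that of compound P. Recall the drawings before you assign that gap to any atom: quinoline stands against naphthalene, and the chains end differently, in a chlorinated ring with a sulfonamide group for compound P and a chlorinated ring with a methyl group for compound Q. These are different molecules, so a gap in barrier need not come from the axis alone.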